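Two bonds to one hydrogen change in `Cl[C:9][CH2:3]C1CCC1>>Cl/[CH:9]=[CH:3]\C1CCC1`: H3-C9 forms and H3-C3 breaks. C3-C9 rises to a double bond in the same step. Read from the drawing, C9 of the reactant carries the chlorine and no hydrogen, while C3 carries two hydrogens and the cyclobutane ring. In the product each of these two carbons carries one hydrogen, the chlorine still stands on C9, and the ring still stands on C3. The step drawn here, read from left to right, is a 1,2-shift of hydrogen in a singlet carbene.

How high is the climb between these two structures? And what does that question mean, when one saddle point can be quoted in several kinds of energy, at several levels of theory and in several media? Does each of these choices move the number, and in which direction?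

The level is ωB97M-V/def2-TZVP//B3LYP-D3(BJ)/def2-SVP in the gas phase and the energies are given in electronic energy, unless something else is named; a barrier is counted from the reactant at its lowest located minimum. On this convention the calculation gives an 8.0 kcal/mol barrier in electronic energy above the reactant at its lowest located minimum at ωB97M-V/def2-TZVP//B3LYP-D3(BJ)/def2-SVP in the gas phase. Every other kind of energy starts from this bare figure. What happens once the vibrations of the molecule enter? With zero-point energy included, the step shows a 6.3 kcal/mol barrier in electronic energy with zero-point energy above the reactant at its lowest located minimum at ωB97M-V/def2-TZVP//B3LYP-D3(BJ)/def2-SVP in the gas phase. Passing to enthalpy, the step has a 6.1 kcal/mol barrier in enthalpy above the reactant at its lowest located minimum at ωB97M-V/def2-TZVP//B3LYP-D3(BJ)/def2-SVP in the gas phase. Next in line stands a 6.5 kcal/mol barrier in free energy (harmonic, 1 atm) above the reactant at its lowest located minimum at ωB97M-V/def2-TZVP//B3LYP-D3(BJ)/def2-SVP in the gas phase.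

The treatment of low modes after Grimme gives each vibration an entropy between that of a harmonic oscillator and that of a free rotor, closer to the rotor the softer the vibration, while zero-point energy and enthalpy stay harmonic. This treatment yields a 6.6 kcal/mol barrier in free energy (low modes after Grimme, 1 atm) above the reactant at its lowest located minimum at ωB97M-V/def2-TZVP//B3LYP-D3(BJ)/def2-SVP in the gas phase. A change of standard state comes next, and the harmonic treatment then yields a 6.5 kcal/mol barrier in free energy (harmonic, 1 M) above the reactant at its lowest located minimum at ωB97M-V/def2-TZVP//B3LYP-D3(BJ)/def2-SVP in the gas phase. The treatment of low modes in that same standard state yields a 6.6 kcal/mol barrier in free energy (low modes after Grimme, 1 M) above the reactant at its lowest located minimum at ωB97M-V/def2-TZVP//B3LYP-D3(BJ)/def2-SVP in the gas phase.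

What do other functionals and basis sets make of the same geometries? With the saddle point and the minima on both sides kept as optimised at B3LYP-D3(BJ)/def2-SVP, the barrier in electronic energy above the reactant at its lowest located minimum in the gas phase comes to 8.6 kcal/mol at B3LYP-D3(BJ)/def2-SVP, 9.5 kcal/mol at B3LYP/6-31G(d), 6.9 kcal/mol at PBE0-D3(BJ)/def2-TZVP, 8.1 kcal/mol at ωB97X-D/6-311+G(d,p) and 8.0 kcal/mol at ωB97M-V/def2-TZVP. Taking the alternatives in turn, set against B3LYP-D3(BJ)/def2-SVP, B3LYP/6-31G(d)//B3LYP-D3(BJ)/def2-SVP moves the barrier, counted from the reactant at its lowest located minimum, by 0.9 kcal/mol, which counts as about the same, both in electronic energy in the gas phase. In the second comparison, set against B3LYP-D3(BJ)/def2-SVP, PBE0-D3(BJ)/def2-TZVP//B3LYP-D3(BJ)/def2-SVP lowers the barrier, counted from the reactant at its lowest located minimum, by 1.7 kcal/mol, both in electronic energy in the gas phase. In the third, set against B3LYP-D3(BJ)/def2-SVP, ωB97X-D/6-311+G(d,p)//B3LYP-D3(BJ)/def2-SVP moves the barrier, counted from the reactant at its lowest located minimum, by 0.5 kcal/mol, which counts as about the same, both in electronic energy in the gas phase.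

How does a surrounding continuum change the climb? In a first model, going from the gas phase to a conductor-like polarizable continuum model of acetonitrile at B3LYP-D3(BJ)/def2-SVP, in electronic energy, lowers the barrier, counted from the reactant at its lowest located minimum, by 2.0 kcal/mol. With a second model of the same solvent, going from the gas phase to the SMD (solvation model based on density) continuum model of acetonitrile at B3LYP-D3(BJ)/def2-SVP, in electronic energy, lowers the barrier, counted from the reactant at its lowest located minimum, by 2.8 kcal/mol. For the remaining continuum, going from the gas phase to the SMD (solvation model based on density) continuum model of toluene at B3LYP-D3(BJ)/def2-SVP, in electronic energy, lowers the barrier, counted from the reactant at its lowest located minimum, by 1.5 kcal/mol.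

Where does the step lead? The step has a reaction energy in electronic energy between the minima at the two ends of the path at B3LYP-D3(BJ)/def2-SVP in the gas phase that comes to -61.9 kcal/mol. The calculation shows a reaction energy in electronic energy between the minima at the two ends of the path at ωB97M-V/def2-TZVP//B3LYP-D3(BJ)/def2-SVP in the gas phase that comes to -59.1 kcal/mol.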